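In `[CH:6]#[N+:5][O-:7].COC(=O)[C:1]#[N:3]>>COC(=O)[c:1]1[o:7][n:5][cH:6][n:3]1`, C6 of the left-hand molecule bears a single hydrogen and is triple-bonded to N5, which carries a formal positive charge and is joined to O7, with a formal negative charge. In the other molecule, C1 bears the ester group and is triple-bonded to N3, a terminal nitrogen with no substituent. C6-N3 and O7-C1 are the two new bonds, and they close a five-membered ring of C1, O7, N5, C6 and N3.

The step drawn here, read from left to right, is a 1,3-dipolar cycloaddition of a nitrile oxide to a nitrile.

How high is the saddle point between these structures? Is that height one number, or does it depend on the kind of energy quoted? Which way does each change of kind move it?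

As a convention for what follows, barriers are counted from the separated molecules; unless something else is named they are given in electronic energy, in the gas phase, at ωB97M-V/def2-TZVP//B3LYP-D3(BJ)/def2-SVP. This step faces a barrier of 14.3 kcal/mol in electronic energy above the separated molecules at ωB97M-V/def2-TZVP//B3LYP-D3(BJ)/def2-SVP in the gas phase.

The first correction is the zero-point energy, and the same saddle point then carries a barrier of 15.5 kcal/mol in electronic energy with zero-point energy above the separated molecules at ωB97M-V/def2-TZVP//B3LYP-D3(BJ)/def2-SVP in the gas phase. In the calculation, going from electronic energy to electronic energy with zero-point energy at B3LYP-D3(BJ)/def2-SVP in the gas phase raises the barrier, counted from the separated molecules, by 1.2 kcal/mol.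

The enthalpy of activation is the difference in enthalpy between the transition state and the separated reactants, each taken with its zero-point and thermal energy and the pressure-volume term. For this step the calculation arrives at a barrier of 14.6 kcal/mol in enthalpy above the separated molecules at ωB97M-V/def2-TZVP//B3LYP-D3(BJ)/def2-SVP in the gas phase. Computed as a shift, going from electronic energy to enthalpy at B3LYP-D3(BJ)/def2-SVP in the gas phase moves the barrier, counted from the separated molecules, by 0.3 kcal/mol, which counts as about the same.

Free energy comes next, and the harmonic treatment shows a barrier of 26.0 kcal/mol in free energy (harmonic, 1 atm) above the separated molecules at ωB97M-V/def2-TZVP//B3LYP-D3(BJ)/def2-SVP in the gas phase. Alongside it stands the shift: going from electronic energy to free energy (harmonic, 1 atm) at B3LYP-D3(BJ)/def2-SVP in the gas phase raises the barrier, counted from the separated molecules, by 11.7 kcal/mol.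

With the low modes treated after Grimme, the same saddle point carries a barrier of 26.6 kcal/mol in free energy (low modes after Grimme, 1 atm) above the separated molecules at ωB97M-V/def2-TZVP//B3LYP-D3(BJ)/def2-SVP in the gas phase.

The standard state remains to be changed. The harmonic treatment then shows a barrier of 24.1 kcal/mol in free energy (harmonic, 1 M) above the separated molecules at ωB97M-V/def2-TZVP//B3LYP-D3(BJ)/def2-SVP in the gas phase, and the treatment after Grimme shows a barrier of 24.7 kcal/mol in free energy (low modes after Grimme, 1 M) above the separated molecules at ωB97M-V/def2-TZVP//B3LYP-D3(BJ)/def2-SVP in the gas phase. For that last kind, going from electronic energy to free energy (low modes after Grimme, 1 M) at B3LYP-D3(BJ)/def2-SVP in the gas phase raises the barrier, counted from the separated molecules, by 10.4 kcal/mol.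

The step ends in the five-membered ring `COC(=O)[c:1]1[n:3][cH:6][n:5][o:7]1`, with the ester group on C1. The path ends with a -55.5 kcal/mol reaction energy in electronic energy between the minima at the two ends of the path at ωB97M-V/def2-TZVP//B3LYP-D3(BJ)/def2-SVP in the gas phase. The calculation also gives a -50.5 kcal/mol reaction energy in electronic energy between the minima at the two ends of the path at B3LYP-D3(BJ)/def2-SVP in the gas phase.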